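What the forecaster could see is what we have on the board: the structures and the bonds that change. What it could not see is any number of the calculation. We write the reaction out: `[O:5]([CH2:3][CH:1]=[CH2:4])[C:9]1=[CH:7]O[C@H](COC(CCCCCCC)=O)C=C1>>C(=O)(CCCCCCC)OC[C@H]1O[C@@H:7]([CH2:4][CH:1]=[CH2:3])[C:9](C=C1)=[O:5]`.

As drawn, the step is a Claisen shift of an allyl enol ether.

Let us read the drawing. In the reactant O5 stands between C9 and C3, C9 and C7 share a double bond, and C1 and C4 share the double bond of the allyl group. In the product O5 is bonded to C9 alone, and C4 is bonded to C7. So C4-C7 forms and C3-O5 breaks. C9-C7 drops to a single bond and O5-C9 becomes double, while C4-C1 drops to a single bond and C1-C3 becomes double.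

Now the forecaster's thinking. The forecaster reasoned from the barrier of the unsubstituted allyl vinyl ether, its parent case. It reasoned that the ring alkene on C9 should stabilise the delocalised fragment and favour early carbon-oxygen cleavage, and that this should lower the barrier a little. The forecaster expected the ring oxygen on C7 to have a small effect overall. It judged that pyramidalising C7 within the ring should cost little. The remote ester chain should have no real effect. The forecaster concluded that the barrier should lie somewhat below the parent value.

For the lengths, the forecaster pictured bond breaking ahead of bond making. It expected C3-O5 to stretch slightly beyond the parent value, since the conjugated fragment should stabilise the departing oxygen side. It expected C4-C7 to be long, since the forming bond should be behind and a downhill step should have a fairly early transition state.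

Now we turn to the calculation. A neural network potential named OrbMol v2 gave both geometries and energies. Throughout, the scale is gas-phase electronic energy, from the minimum on the reactant side.

For the step as a whole we note a reaction energy of -19.0 kcal/mol between the two end minima. The climb comes out as a 28.0 kcal/mol barrier, and the blind guess of 27.0 kcal/mol for the barrier lies 1.0 kcal/mol under the calculated value. The path started from one starting conformer.

Next we look at the bonds themselves. GFN2-xTB provided the Wiberg bond orders. The saddle point shows C9-C7 with a bond order of 1.36 in the transition state and O5-C9 with a bond order of 1.34. Beside them stand C1-C3 with a bond order of 1.36 and C4-C1 with a bond order of 1.54. Then come C3-O5 with a bond order of 0.47 and C4-C7 with a bond order of 0.31.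

On to the lengths. The bond that breaks has a C3-O5 length of 1.44 Å at the start of the path. Next to it we write a C3-O5 distance of 1.87 Å at the transition state, and the guess of 1.95 Å for C3-O5 is 0.08 Å longer than the calculated value.

The new bond in the product has C4-C7 measuring 1.54 Å at the path's end. The saddle point has C4-C7 at 2.21 Å at the saddle, and the guess of 2.30 Å for C4-C7 is 0.09 Å longer than the calculated value. The potential was trained to match ωB97M-V with def2-TZVPD. A correction fitted to DFT on like steps lowered the energy of the saddle point by three tenths of a kcal/mol.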